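`N#CC[N:3]=[N+:5]=[N-:1].COC(=O)C[C:6]#[CH:2]`

A cyanomethyl group sits on N3 of the azide, with N5 between it and the terminal N1, and a methylene bearing the methyl ester sits on C6 of the alkyne, while the terminal C2 carries hydrogen: `N#CC[N:3]=[N+:5]=[N-:1].COC(=O)C[C:6]#[CH:2]>>COC(=O)C[c:6]1[n:1][n:5][n:3](CC#N)[cH:2]1`. Two bonds form, N3-C2 and N1-C6. The product holds a five-membered ring of three nitrogens and two carbons. As drawn, from left to right, this step is a 1,3-dipolar cycloaddition of an azide to an alkyne.

The forecaster reasoned that neither the ester beyond its methylene nor the cyanomethyl group should lower the barrier much against a plain alkyl azide and a plain alkyne. It reasoned that the cost of bending the linear azide and alkyne toward the ring geometry should dominate the barrier. For the overall energy change, the forecaster argued that trading one carbon-carbon pi bond and one nitrogen-nitrogen pi bond for two new single bonds should release energy, and that the stabilisation of the new ring should add to it.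

How high, then, is the saddle point between the two sides? For the energies that follow, here the level is ωB97M-V/def2-TZVP//B3LYP-D3(BJ)/def2-SVP in the gas phase, energies are told in electronic energy and a barrier is measured from the separated molecules, save where something else is named. The calculation gives a 19.1 kcal/mol barrier above the separated molecules, in electronic energy at ωB97M-V/def2-TZVP//B3LYP-D3(BJ)/def2-SVP in the gas phase. The blind forecast of 25.0 kcal/mol for the barrier in electronic energy above the separated molecules at ωB97M-V/def2-TZVP//B3LYP-D3(BJ)/def2-SVP in the gas phase turned out 5.9 kcal/mol too high.

The next question is which kind of energy the barrier is quoted in. Zero-point energy is the vibrational energy that a molecule keeps even at absolute zero. Including that term, the saddle point stands at a 19.7 kcal/mol barrier above the separated molecules, in electronic energy with zero-point energy at ωB97M-V/def2-TZVP//B3LYP-D3(BJ)/def2-SVP in the gas phase. Enthalpy brings a 19.5 kcal/mol barrier above the separated molecules, in enthalpy at ωB97M-V/def2-TZVP//B3LYP-D3(BJ)/def2-SVP in the gas phase. Free energy enters as a 30.9 kcal/mol barrier above the separated molecules, in free energy (harmonic, 1 atm) at ωB97M-V/def2-TZVP//B3LYP-D3(BJ)/def2-SVP in the gas phase. Treating the low modes after Grimme yields a 32.4 kcal/mol barrier above the separated molecules, in free energy (low modes after Grimme, 1 atm) at ωB97M-V/def2-TZVP//B3LYP-D3(BJ)/def2-SVP in the gas phase. A change of standard state gives a 29.0 kcal/mol barrier above the separated molecules, in free energy (harmonic, 1 M) at ωB97M-V/def2-TZVP//B3LYP-D3(BJ)/def2-SVP in the gas phase. The same change, applied to the Grimme treatment, gives a 30.6 kcal/mol barrier above the separated molecules, in free energy (low modes after Grimme, 1 M) at ωB97M-V/def2-TZVP//B3LYP-D3(BJ)/def2-SVP in the gas phase.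

From where is the barrier counted? A second count yields a 25.9 kcal/mol barrier above the complex of the two partners, in electronic energy at ωB97M-V/def2-TZVP//B3LYP-D3(BJ)/def2-SVP in the gas phase. The free-energy count comes to a 25.7 kcal/mol barrier above the complex of the two partners, in free energy (harmonic, 1 M) at ωB97M-V/def2-TZVP//B3LYP-D3(BJ)/def2-SVP in the gas phase. Counted from the complex of the two partners the barrier in electronic energy at B3LYP-D3(BJ)/def2-SVP in the gas phase is 10.2 kcal/mol higher than counted from the separated molecules. The depth of the complex is no sharp number here: in a double-zeta basis close partners borrow each other's basis functions, and that lowers both the complex and the transition state by a few kcal/mol against the separated molecules.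

The path ends in the ring product. The path shows a reaction energy that comes to -68.1 kcal/mol between the minima at the two ends of the path, in electronic energy at ωB97M-V/def2-TZVP//B3LYP-D3(BJ)/def2-SVP in the gas phase. It also shows a reaction energy that comes to -65.4 kcal/mol between the minima at the two ends of the path, in electronic energy at B3LYP-D3(BJ)/def2-SVP in the gas phase. The step has a reaction energy that comes to -76.7 kcal/mol between the separate, relaxed molecules of the two sides, in electronic energy at ωB97M-V/def2-TZVP//B3LYP-D3(BJ)/def2-SVP in the gas phase. The blind forecast of -60.0 kcal/mol for the reaction energy in electronic energy between the separate, relaxed molecules of the two sides at ωB97M-V/def2-TZVP//B3LYP-D3(BJ)/def2-SVP in the gas phase turned out 16.7 kcal/mol too high.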